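`Fc1ccc([N:5]=[N+:8]=[N-:2])cc1.O=[N+]([O-])[CH:9]=[CH2:6]`

What changes in the cycloaddition of an aryl azide with nitroethene when the 4-fluorophenyl group on N5 is replaced by the 3-fluorophenyl group?

Both reactions keep the same alkene, `C=C[N+](=O)[O-]`, the same three azide nitrogens N5, N8 and N2, and the same new bonds, as drawn for the 4-fluorophenyl member: `Fc1ccc([N:5]=[N+:8]=[N-:2])cc1.O=[N+]([O-])[CH:9]=[CH2:6]>>O=[N+]([O-])[C@@H:9]1[N:2]=[N:8][N:5](c2ccc(F)cc2)[CH2:6]1`. The 3-fluorophenyl member differs only in its azide, `[N-:2]=[N+:8]=[N:5]c1cccc(F)c1`. In each, N5 bonds to the methylene end C6 and N2 bonds to C9, the carbon bearing the nitro group: N5-C6 forms, N2-C9 forms, C6-C9 and N5-N8 each drop to a single bond, and a ring closes through N5, N8, N2, C9 and C6.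

The one change is the place of the fluorine. N5 gains a bond and carries the aryl ring; the ring carbon bonded to N5 sits next to a reacting atom, and the fluorine stands beyond it on that ring. In the 4-fluorophenyl member it sits on the ring carbon opposite that one; in the 3-fluorophenyl member, on the ring carbon next but one to it. Neither position is on an atom that gains or loses a bond.

Does moving the fluorine change the barrier? What happens at each transition state to N5-C6 and to N2-C9? Where does each step end?

What follows is electronic energy at ωB97M-V/def2-TZVP on geometries from B3LYP-D3(BJ)/def2-SVP in the gas phase, with each barrier counted from the separated molecules, wherever nothing else is named. On the barrier, from the 4-fluorophenyl member to the 3-fluorophenyl member the barrier in electronic energy above the separated molecules at ωB97M-V/def2-TZVP//B3LYP-D3(BJ)/def2-SVP in the gas phase goes up by 1.1 kcal/mol, from 14.8 kcal/mol to 15.9 kcal/mol.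

Next come the transition states. Bond orders are Wiberg bond orders in the IAO basis, at B3LYP-D3(BJ)/def2-SVP. In the calculation, the transition state is early in both members.

The aryl ring hangs on N5. The bond to ask about next is N5-C6, then N2-C9 at the other end of the azide. How long is each at the saddle point? N2-C9 at the transition state of the 4-fluorophenyl member, 2.20 Å, is longer than N5-C6, 2.01 Å, and N5-C6 at the transition state of the 3-fluorophenyl member, 2.04 Å, is shorter than N2-C9, 2.20 Å. Side by side, the two members are about the same in the N5-C6 distance, the N2-C9 distance, the share of its change in bond order that N5-C6 has made and the share of its change in bond order that N2-C9 has made, all at the transition state.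

Where does each step end, once the ring has closed? The reaction energy in electronic energy between the separate, relaxed molecules of the two sides at ωB97M-V/def2-TZVP//B3LYP-D3(BJ)/def2-SVP in the gas phase for the 4-fluorophenyl member, -28.9 kcal/mol, and that for the 3-fluorophenyl member, -29.1 kcal/mol, are about the same.

One comparison remains, for the two barriers: the barrier in electronic energy above the separated molecules at B3LYP-D3(BJ)/def2-SVP in the gas phase for the 4-fluorophenyl member, 10.1 kcal/mol, and that for the 3-fluorophenyl member, 10.8 kcal/mol, are about the same.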